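`O[C:2](O)=[O:8].C[NH:6][CH:9](C)C`

The ring of reacting atoms at the saddle point has four members, N6, C2, O8 and C9, and it belongs to the reaction `O[C:2](O)=[O:8].C[NH:6][CH:9](C)C>>C[NH:6][C:2](O)(O)[O:8][CH:9](C)C`. This step is classed by the bonds that change in it: a carbon-nitrogen bond forms, a carbon-oxygen bond forms, a carbon-nitrogen bond breaks and a carbon-oxygen double bond becomes a single bond; the other members are steps that start from two molecules, taken from a public data set and computed anew, that share this pattern. For the class it counts which bonds change and which of them share an atom, nothing else in the molecules; no member has more than 10 non-hydrogen atoms.

One of the two molecules is carbonic acid, `[O:8]=[C:2](O)O`. Its central carbon, C2, bears two hydroxyl groups and a double bond to O8, and no hydrogen stands on it. The other molecule is a secondary amine, `C[NH:6][CH:9](C)C`. Its nitrogen, N6, bears a methyl group, one hydrogen and C9. C9 is the central carbon of an isopropyl group: besides N6 it bears two methyl groups and one hydrogen. Neither molecule carries a formal charge. The nitrogen of the amine is therefore bonded to two carbons, and the reaction exchanges one of them. C9-N6 breaks, which parts the isopropyl group from the nitrogen. N6-C2 forms, and the nitrogen takes the acid's central carbon as its new neighbour. C9-O8 forms, and the isopropyl group ends up on the oxygen that was the carbonyl oxygen of the acid. C2-O8 drops to a single bond. The product is one molecule, `C[NH:6][C:2](O)(O)[O:8][CH:9](C)C`, in which C2 bears four single bonds, to N6, to O8 and to the two hydroxyl groups, and O8 bridges C2 and C9.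

B3LYP-D3(BJ)/def2-SVP for energies, geometries and harmonic frequencies alike, ideal gases at 298.15 K and 1 atm each; in this class two molecules meet at the saddle point, and barriers count from the separated molecules. To reach a free energy of activation the electronic barrier is corrected for zero-point energy, for thermal enthalpy and, through minus the temperature times its change, for entropy. A correction of +11.0 kcal/mol leads from this step's barrier of 65.7 kcal/mol in electronic energy to 76.7 kcal/mol in free energy. By itself the entropy term is +12.1 kcal/mol: two molecules that moved freely are one unit at the saddle point, and that motion is now vibration. In the 120 steps counted for this class the median correction is +14.0 kcal/mol, four in five from +11.8 kcal/mol to +15.4 kcal/mol; this step's correction lies under that range. With only the electronic barrier of a further step in hand: add 14.0 kcal/mol, keep 2.2 kcal/mol as margin; at least four of five counted steps lay inside. On this step the rule predicts 79.7 kcal/mol, the calculation finds 76.7 kcal/mol, 3.0 kcal/mol away, outside the margin.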